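The bonds to be made and broken in `CC(C)(C)[CH2:6][CH2:2][O:3][CH:1]=[O:7]>>CC(C)(C)[CH:6]=[CH2:2].[O:3]=[CH:1][OH:7]` are named by the labels: H6-O7 forms, H6-C6 breaks and C2-O3 breaks. As drawn, from left to right, this step is an ester pyrolysis (syn elimination of an acid from a carboxylic or carbonic ester). The reactant `CC(C)(C)[CH2:6][CH2:2][O:3][CH:1]=[O:7]` is the formate ester of a primary alcohol whose carbon chain ends in a tert-butyl group. The chain runs from that tert-butyl group through the methylene carbon C6 to the methylene carbon C2, and C2 carries the ester oxygen O3. O3 is joined to the formyl carbon C1, which bears one hydrogen of its own and the carbonyl oxygen O7. C6 bears two hydrogens, and H6 is the one of them that changes partner; the other stays on C6, as does the tert-butyl group. The two hydrogens on C2 stay where they are, and the hydrogen on C1 stays there too. H6 therefore passes from a carbon of the alkyl chain to the carbonyl oxygen of the ester group, and the alkyl chain parts from the formyl unit at C2-O3. At the saddle point the reacting atoms form a ring of six atoms: H6, C6, C2, O3, C1 and O7. The step ends in two molecules. In the alkene `[CH2:2]=[CH:6]C(C)(C)C`, C6-C2 rises to a double bond, with the tert-butyl group on C6 and C2 as a methylene end. In formic acid `[O:3]=[CH:1][OH:7]`, O3-C1 rises to a double bond, C1-O7 drops to a single bond, and O7 bears the former H6. Both barriers are electronic energies in the gas phase, counted from the reactant at its lowest located minimum, on geometries from B3LYP-D3(BJ)/def2-SVP. This step's barrier is 47.9 kcal/mol at B3LYP-D3(BJ)/def2-SVP and 46.9 kcal/mol at B3LYP-D3(BJ)/def2-TZVP: it moves by -1.0 kcal/mol. Its class, 48 steps computed alike, has a median of -0.9 kcal/mol for that change, with eight of ten from -1.6 kcal/mol to +0.1 kcal/mol: this step lies inside that span. Add the class's median to a barrier at B3LYP-D3(BJ)/def2-SVP: in eight of ten or more of these steps the sum lay within 1.0 kcal/mol of the barrier at B3LYP-D3(BJ)/def2-TZVP; on a next step of the class allow for as much. This step's own sum, 47.0 kcal/mol, misses its barrier at B3LYP-D3(BJ)/def2-TZVP by 0.1 kcal/mol: within the allowance.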